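Student: In `[H]/N=[C:3](\[N:1]=C)[NH:5][C:4]#N>>C=[N:1][C:4]#N.N=[C:3]=[NH:5]`, what happens at the labelled atoms, and what barrier does this step have?

Tutor: N1-C4 has to form, while N5-C4 and C3-N1 have to break. The class of this step gathers steps that start from one molecule, drawn from a public data set and recomputed at one level, in each of which, as here, a carbon-nitrogen bond forms, two carbon-nitrogen bonds break and a carbon-nitrogen single bond becomes a double bond. The sorting looks at the changing bonds and at which of them share an atom, at nothing beyond in the molecule; the members hold up to 10 non-hydrogen atoms. Now the structures. The reactant is a single open chain with no ring in it. Its centre is C3, which carries three nitrogens: N1 and N5 by single bonds, and an unlabelled nitrogen by a double bond. That unlabelled nitrogen bears one hydrogen. N1 has a double bond to a terminal methylene carbon. N5 bears one hydrogen and links C3 to C4. C4 is the carbon of a cyano group, with a triple bond to its own unlabelled nitrogen. The reacting atoms are N1, C3, N5 and C4, and at the saddle point they form a ring of four atoms. N5-C3 rises to a double bond. The step gives two separate molecules. In one, N1 bears C4 in place of C3, and the methylene carbon, N1 and the cyano group form a chain of their own. In the other, C3 stands between N5 and the unlabelled nitrogen with a double bond to each, and each of these two nitrogens bears one hydrogen. Both barriers count from the minimum at the reactant end of the path, at B3LYP-D3(BJ)/def2-SVP, with geometries and harmonic frequencies of that level, as an ideal gas at 298.15 K and 1 atm; in this class one molecule passes through the saddle point. From electronic to Gibbs free energy a barrier adds three changes: zero-point energy, thermal enthalpy, and entropy times minus the temperature. For this step the calculation gives 57.9 kcal/mol in electronic energy and 56.9 kcal/mol in free energy: its correction is -1.0 kcal/mol. 156 steps of the class are counted: their median correction is -1.9 kcal/mol, and four of five run from -3.6 kcal/mol to -0.6 kcal/mol; this step's correction lies inside that range. A margin of 1.7 kcal/mol around the electronic barrier less 1.9 kcal/mol took in at least four in five of these steps: keep it for a further step. Tried on this step: 57.9 kcal/mol with 1.9 kcal/mol taken off comes to 56.0 kcal/mol; the calculation gives 56.9 kcal/mol: 0.9 kcal/mol off, inside the margin.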